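As drawn, `[CH2:8]=[C:4](CC)[CH2:6][O:9][C:7](=[CH2:5])OC` carries two substituents on its reacting atoms: an ethyl group on C4 and a methoxy group on C7. C4 is the substituted carbon of an alkene whose other end is the methylene C8. C4 also bears the methylene C6, which is bonded to the ether oxygen O9. O9 is joined in turn to C7, the substituted carbon of a second alkene, whose methylene end is C5. C7 thus holds two oxygens, O9 and the oxygen of the methoxy group. C8 and C5 carry hydrogens alone, as does C6, which stands between C4 and O9. The reacting atoms therefore run as one open chain, C8, C4, C6, O9, C7, C5, and the two ends of that chain are the methylene carbons C8 and C5.

In this step a new bond C5-C8 forms between those two ends, and the O9-C6 bond breaks. In the same step C7-O9 rises to a double bond and C6-C4 rises to a double bond; C5-C7 drops to a single bond and C4-C8 drops to a single bond.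

The product is `[CH2:6]=[C:4](CC)[CH2:8][CH2:5][C:7](=[O:9])OC`, an isomer of the reactant and a methyl ester. C7 is now the carbon of the ester group, and the methoxy group remains on it. O9, once the ether link, ends up as the carbonyl oxygen of that ester. C5 and C8 are now two adjacent methylene groups in a saturated link between C7 and C4. C4 keeps its ethyl group and is the substituted carbon of a terminal alkene, whose methylene end is C6.

33 reactions that we have computed ourselves make up a card of this reaction's class: each, as drawn, a Claisen-type [3,3]-sigmatropic rearrangement of an allyl vinyl or allyl aryl ether, sulfide or amine, each with a path that joins its two ends; all of them are computed here along the path that passes through a boat-shaped saddle point, and start from a 2,5-disubstituted allyl vinyl ether. Energies are electronic energies at ωB97M-V/def2-TZVP//B3LYP-D3(BJ)/def2-SVP in the gas phase; a barrier counts from the minimum at the reactant end of the path. From 18.7 kcal/mol to 28.8 kcal/mol run the middle eight tenths of the card's barriers; the median of all is 26.2 kcal/mol. The card's test on itself: each member is left out in turn and given the median of the others; the mean absolute error is 2.9 kcal/mol, and 55% of the estimates lie within two kcal/mol. For this reaction the estimate, the median of the other members, is 26.2 kcal/mol. The calculation gives a barrier of 28.4 kcal/mol. This barrier lies inside the span in which eight of ten of the card's barriers lie. At 2.2 kcal/mol too low, the estimate's miss is smaller than the card's mean error of 2.9 kcal/mol. At the saddle point, C5-C8 measures 2.25 Å to 2.55 Å in eight of ten of the card's reactions, 2.48 Å by the card's estimate and 2.56 Å in the calculation; O9-C6 measures 1.69 Å to 1.90 Å in eight of ten of the card's reactions, 1.83 Å by the card's estimate and 1.89 Å in the calculation. By how far its bonds have changed, this is an early transition state.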